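How high is the barrier when a fully substituted amide turns about its carbon-nitrogen bond? The drawings offer a pair of cases: `c1[c:1](nccc1)[N:6]([CH2:3]CN(C)C)[C:2](/[CH:5]=C/c1cc(c(cc1)O)OC)=[O:4]`, molecule A, and `c12[c:7]([N:12]([CH2:11]c3c(OC)ccc(c3)OC)[C:8](=[O:10])[CH2:9]F)cccc2cc(o1)C`, molecule B. The step, each time, is a rotation around the carbon-nitrogen bond of an N-aryl amide. In each drawing the moving bond joins a carbonyl carbon to a fully substituted nitrogen, and that nitrogen holds an aromatic ring directly and a methylene carbon as its other neighbours. Both geometries and energies rest on OrbMol v2, which is a neural network potential. The differences begin at the carbonyl carbon: C2 of molecule A bears the alkene carbon C5, which leads on to a benzene ring with hydroxyl and methoxy groups, whereas C8 of molecule B bears C9, a methylene carbon carrying fluorine. The nitrogen substituents differ as well. N6 holds a pyridine ring through C1, whose neighbour in the ring is the ring nitrogen, and an aminoethyl chain through C3. N12 holds a methylbenzofuran through C7, on the benzene part of that fused system, and a benzyl group with methoxy substituents through C11. The side of O4 of molecule A is held by C3 before the turn and by C1 after the turn. C2-N6 of molecule A reads 1.44 Å at the saddle, against 1.38 Å before the turn and 1.38 Å after the turn. A turn about C5-C2 of molecule A comes with the motion, and a turn about N6-C1 of molecule A comes with the motion. The measure is gas-phase electronic energy, from the starting form. The path crosses a saddle point 9.4 kcal/mol above the start for molecule A. Each barrier comes from one starting conformer only. The step of molecule A ends 4.7 kcal/mol above its start. Each molecule has one located transition state here, and more may exist. C11 and C7 of molecule B trade places: C11 is on the side of O10 before the turn, C7 after the turn. C8-N12 of molecule B moves from 1.36 Å through 1.44 Å in the transition state to 1.37 Å. A turn about C11-N12 of molecule B comes with the motion, and the group joined through C8-C9 of molecule B turns as well. The second path climbs to a saddle point 14.6 kcal/mol above the start for molecule B. OrbMol v2 approximates ωB97M-V/def2-TZVPD. The second minimum of molecule B sits 1.5 kcal/mol above the first. Molecule A passes over a barrier 5.2 kcal/mol lower than that of molecule B. The carbonyl partner and the nitrogen substituents all change from one drawing to the other. These are different molecules, so a gap in barrier need not come from the axis alone.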